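Bonds to make and break, read off `O=C(C(F)(F)F)/[CH:7]=[CH:6]/[CH:4]=[CH:2]\[CH:3]=[C:5]=[O:10]>>O=C(C(F)(F)F)[C@H:7]1[C:5](=[O:10])[CH:3]=[CH:2][CH:4]=[CH:6]1`: C5-C7 is the one new bond, and nothing breaks as drawn. C3-C2 rises to a double bond, and C4-C6 rises to a double bond. C5-C3 drops to a single bond, C2-C4 drops to a single bond, and C6-C7 drops to a single bond. O10-C5 is drawn double on both sides. C7 is the chain end that carries the trifluoroacetyl group, C5 is the ketene carbon, and the new bond closes a six-membered ring of C7, C5, C3, C2, C4 and C6.

As drawn, from left to right, this step is a six-electron ring closure of a dienylketene to a cyclohexa-2,4-dienone.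

Note to self on where the structures come from: the saddle point and the minima on both sides were optimised at B3LYP-D3(BJ)/def2-SVP, gas phase, and each other level here is a single point on those geometries. In the transition state, the carbonyl of the trifluoroacetyl group is s-trans to the reacting C6-C7 double bond.

Open questions: how high is the barrier at the level of the optimisation, and what is the reaction energy? What does each other level give for this one saddle point, and what is the shift in each case?

For the convention, unless something else is named, an energy here is an electronic energy at B3LYP-D3(BJ)/def2-SVP in the gas phase, and a barrier is counted from the minimum at the reactant end of the path. The calculation finds a barrier in electronic energy above the minimum at the reactant end of the path at B3LYP-D3(BJ)/def2-SVP in the gas phase that comes to 6.0 kcal/mol. Beside that barrier stands a -20.8 kcal/mol reaction energy in electronic energy between the minima at the two ends of the path at B3LYP-D3(BJ)/def2-SVP in the gas phase.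

Now the other levels, one change at a time. Keeping the basis set and changing the functional, single points on those geometries bring a barrier in electronic energy above the minimum at the reactant end of the path at B3LYP/def2-SVP//B3LYP-D3(BJ)/def2-SVP in the gas phase that comes to 7.7 kcal/mol. Its companion is a -18.6 kcal/mol reaction energy in electronic energy between the minima at the two ends of the path at B3LYP/def2-SVP//B3LYP-D3(BJ)/def2-SVP in the gas phase. In electronic energy in the gas phase, the change from B3LYP-D3(BJ)/def2-SVP to B3LYP/def2-SVP//B3LYP-D3(BJ)/def2-SVP raises the barrier, counted from the minimum at the reactant end of the path, by 1.7 kcal/mol.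

Next, keep the functional of the optimisation and change the basis set. Single points on the same geometries now have a barrier in electronic energy above the minimum at the reactant end of the path at B3LYP-D3(BJ)/def2-TZVP//B3LYP-D3(BJ)/def2-SVP in the gas phase that comes to 7.5 kcal/mol. With it goes a -16.7 kcal/mol reaction energy in electronic energy between the minima at the two ends of the path at B3LYP-D3(BJ)/def2-TZVP//B3LYP-D3(BJ)/def2-SVP in the gas phase. In electronic energy in the gas phase, the change from B3LYP-D3(BJ)/def2-SVP to B3LYP-D3(BJ)/def2-TZVP//B3LYP-D3(BJ)/def2-SVP raises the barrier, counted from the minimum at the reactant end of the path, by 1.5 kcal/mol.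

Two levels remain, each with a functional of its own. The first of them yields a barrier in electronic energy above the minimum at the reactant end of the path at ωB97M-V/def2-TZVP//B3LYP-D3(BJ)/def2-SVP in the gas phase that comes to 8.9 kcal/mol. Its partner number is a -23.0 kcal/mol reaction energy in electronic energy between the minima at the two ends of the path at ωB97M-V/def2-TZVP//B3LYP-D3(BJ)/def2-SVP in the gas phase. In electronic energy in the gas phase, the change from B3LYP-D3(BJ)/def2-SVP to ωB97M-V/def2-TZVP//B3LYP-D3(BJ)/def2-SVP raises the barrier, counted from the minimum at the reactant end of the path, by 2.9 kcal/mol.

The final level, on those same geometries, brings a barrier in electronic energy above the minimum at the reactant end of the path at ωB97X-D/6-311+G(d,p)//B3LYP-D3(BJ)/def2-SVP in the gas phase that comes to 9.4 kcal/mol. Paired with it is a -22.1 kcal/mol reaction energy in electronic energy between the minima at the two ends of the path at ωB97X-D/6-311+G(d,p)//B3LYP-D3(BJ)/def2-SVP in the gas phase. In electronic energy in the gas phase, the change from B3LYP-D3(BJ)/def2-SVP to ωB97X-D/6-311+G(d,p)//B3LYP-D3(BJ)/def2-SVP raises the barrier, counted from the minimum at the reactant end of the path, by 3.3 kcal/mol.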